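Start with the groups that sit on the reacting atoms, and read them off the drawing: `CC[N+:4](=[CH2:6])[O-:7].C/[N:2]=[CH:9]/CC(F)(F)F>>CC[N:4]1[CH2:6][N:2](C)[C@@H:9](CC(F)(F)F)[O:7]1`. The step drawn here, read from left to right, is a 1,3-dipolar cycloaddition of a nitrone to an imine. What do you find in the nitrone? N4 carries an ethyl group and a formal positive charge, O7 carries a formal negative charge, and C6 is a methylene end, double-bonded to N4. And in the imine? N2 carries a methyl group and is double-bonded to C9, and C9 carries one hydrogen and a trifluoroethyl group, that is, a methylene bearing a trifluoromethyl group. On the right you have one molecule, a saturated ring of five atoms with no formal charge: one oxygen, two nitrogens and two carbons. Which bonds are new? Two bonds form: C6-N2 joins the methylene carbon to the imine nitrogen, and O7-C9 joins the nitrone oxygen to the imine carbon. What is gone? The two double bonds: C6-N4 drops to a single bond, and N2-C9 drops to a single bond. C9 is now a stereocentre, drawn with one definite configuration, and it bears O7, N2, its hydrogen and the trifluoroethyl group. The energies are electronic, in the gas phase; each reaction energy is taken between the separate, relaxed molecules of the two sides; the geometries come from B3LYP-D3(BJ)/def2-SVP and stay the same at both levels. This step's reaction energy reads -23.9 kcal/mol at B3LYP-D3(BJ)/def2-SVP and -26.2 kcal/mol at ωB97M-V/def2-TZVP; the shift is -2.3 kcal/mol. Within the class, over 73 counted steps, shifts run from -5.4 kcal/mol to -1.5 kcal/mol in eight cases of ten, with a median of -2.9 kcal/mol; this step is among those counted and lies inside that span. As to a further step of the class, take 2.9 kcal/mol off the value at B3LYP-D3(BJ)/def2-SVP, and the result estimates that step's reaction energy at ωB97M-V/def2-TZVP, give or take 2.5 kcal/mol, that span's farthest reach from its median; what the margin covers is the shift's spread among the counted steps, not the error of either level. On this step: -23.9 kcal/mol less 2.9 kcal/mol gives -26.8 kcal/mol; the calculation at ωB97M-V/def2-TZVP has -26.2 kcal/mol; the two values lie 0.6 kcal/mol apart, inside the margin.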